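`CO[C@H:4]1[CH2:9][C:3](C(F)(F)F)=[N:8]1>>CO/[CH:4]=[N:8]/[C:3](C(F)(F)F)=[CH2:9]`

`FC(F)(F)[C:3]1=[N:8][C@H:4](F)[CH2:9]1>>FC(F)(F)[C:3](=[CH2:9])/[N:8]=[CH:4]/F`

The pair shown is made of two reactions of a single class: from left to right as drawn, a four-electron ring opening of a 1-azetine each time.

The methoxy member and the fluoro member share the same reacting atoms: on the left-hand side they form a four-membered ring of C3, N8, C4 and C9, and on the right-hand side an open chain that runs C9, C3, N8, C4. In the ring, C3 carries the trifluoromethyl group and is double-bonded to N8, C9 is a methylene carbon linking C3 and C4, and C4 is a saturated carbon with one hydrogen. The change of bonds is the same in the two reactions. C9-C4 breaks, so the right-hand side has no ring. C9-C3 rises to a double bond, which makes C9 a methylene end. N8-C4 rises to a double bond. C3-N8 drops to a single bond. The one group that is changed stands on C4: the methoxy member has a methoxy group there, bound through its oxygen, and the fluoro member has a fluorine atom. On the left-hand side the group sits on C4, a ring atom whose bonds to C9 and N8 both change. On the right-hand side it sits on the same atom, the chain end C4, which is double-bonded to N8 and has no bond to C9.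

A difference of 1.0 kcal/mol or less is too close to call; above that, the lower reaction energy is the more negative or less positive one; only the level changes; the reaction energies stay electronic and in the gas phase; both reaction energies are defined alike: the difference between the reactant and the product, each at its lowest located minimum, with the left-hand side subtracted; the structures of reactants and products were optimised once, at B3LYP-D3(BJ)/def2-SVP, and both levels use them.

For the reaction energy at B3LYP/def2-SVP the calculation returns -20.4 kcal/mol for the methoxy member and -13.3 kcal/mol for the fluoro member: a difference of 7.1 kcal/mol, and the methoxy member lies lower.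

The reaction energies at B3LYP-D3(BJ)/def2-SVP are -21.1 kcal/mol (the methoxy member) and -14.1 kcal/mol (the fluoro member); the two differ by 7.0 kcal/mol, with the methoxy member the lower.

Run the fluoro member's reaction forwards and the methoxy member's backwards, on paper: the energy of that exchange is the fluoro member's reaction energy less the methoxy member's.

On going from B3LYP/def2-SVP to B3LYP-D3(BJ)/def2-SVP the reaction energy of the methoxy member shifts by -0.7 kcal/mol, the one of the fluoro member by -0.8 kcal/mol; the difference was +7.1 kcal/mol and becomes +7.0 kcal/mol: a change of 0.1 kcal/mol.

Within the class (399 counted pairs from 336 reactions), a reaction energy shifts by 1.0 kcal/mol in the median, a difference by 0.3 kcal/mol (sizes only); eight in ten differences change by 0.7 kcal/mol at most; of 312 pairs with a lower member at B3LYP/def2-SVP, that member is still the lower at B3LYP-D3(BJ)/def2-SVP in 297, the other one in 1, and the call is too close in 14; this pair is part of that count.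

For a pair of the class that was not counted, take the difference at B3LYP-D3(BJ)/def2-SVP to be its value at B3LYP/def2-SVP: within 0.7 kcal/mol of that value eight times out of ten; the lower member stays the lower in 297 of 312 pairs that can be ranked; one reaction energy alone shifts by 1.0 kcal/mol in the median, at least double the 0.3 kcal/mol of a difference; whether either level is right in itself, these counts do not say.

This pair's own difference changes by 0.1 kcal/mol between the two settings, within the rule's 0.7 kcal/mol; and the methoxy member keeps the lower reaction energy from B3LYP/def2-SVP to B3LYP-D3(BJ)/def2-SVP.

How often such an estimate holds was counted on some computed cases of the class; for further cases it may hold less often.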